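Start with what you can read off the drawing: `C[C:9][O:5]C.COC[SiH3:1]>>COC[SiH2:1][C@@H:9](C)[O:5]C`. On the left stands a carbon, C9, with two neighbours as drawn: a methyl group and O5, and O5 in turn carries a methyl group of its own. Beside it you have the second partner, where Si1 carries H1, two further hydrogens and a methoxymethyl group. The step drawn here, read from left to right, is an insertion of a singlet carbene into the Si-H bond of a hydrosilane.

Now compare the two sides of the arrow, and keep your eye on three atoms: C9, Si1 and H1. You see that C9-Si1 forms, that C9-H1 forms and that Si1-H1 breaks, so H1 moves from Si1 onto C9. On the right of the arrow C9 carries four different groups: the methyl group, O5, Si1 and the former H1. Si1 holds on to its methoxymethyl group and its two remaining hydrogens. For the height of the path and the sequence of these bonds you need the calculation.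

Two conventions hold from here on. Barriers are counted from the complex of the two partners; unless something else is named they are given in electronic energy, in the gas phase, at B3LYP-D3(BJ)/def2-SVP. Also, the charges are IAO charges and the bond orders are of Wiberg's kind, in the IAO basis.

Now walk along the path with me, from the reactant end towards the product end. Where does the transition state lie? The transition state comes at 63% of the stretch of the path in which the bonds change. Look at the bonds around C9, Si1 and H1 at that point. 63% into the stretch of the path in which the bonds change, the electronic energy at B3LYP-D3(BJ)/def2-SVP in the gas phase stands at 4.0 kcal/mol above the complex of the two partners; C9-Si1 is 2.12 Å long (bond order 0.51), C9-H1 is 1.93 Å long (0.23), Si1-H1 is 1.56 Å long (0.68). For the height of this saddle point, the calculation gives a barrier of 4.0 kcal/mol in electronic energy above the complex of the two partners at B3LYP-D3(BJ)/def2-SVP in the gas phase. Right beside it stands a barrier of 5.5 kcal/mol in electronic energy above the complex of the two partners at ωB97M-V/def2-TZVP//B3LYP-D3(BJ)/def2-SVP in the gas phase.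

How far have the bonds come at that point? Judged by how far the bond changes have come at the transition state, 36% on average (under 40% early, over 60% late), the transition state is early; the per cent of the stretch says where it lies on the way, which is another measure. And which of the three bonds stands furthest along there? C9-Si1 is further along than C9-H1 at the transition state, and C9-Si1 is further along than Si1-H1 at the transition state. What about the two bonds to H1? At the transition state, Si1-H1 and C9-H1 are about equally far along.

Do the bonds change together or one after the other? Along the path C9-H1 lags behind C9-Si1, and along the path Si1-H1 lags behind C9-Si1. Take the three bonds one by one. C9-Si1 is half changed at 59% of the stretch of the path in which the bonds change, C9-H1 is half changed at 77% of that stretch, and Si1-H1 is half changed at 75% of that stretch. Along the path the bonds change in one stage.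

Go back now to H1 and its two bonds, C9-H1 and Si1-H1, with C9-Si1 beside them. 98% into the stretch of the path in which the bonds change, the electronic energy at B3LYP-D3(BJ)/def2-SVP in the gas phase stands at 26.5 kcal/mol below the complex of the two partners; C9-Si1 is 1.91 Å long (bond order 0.86), C9-H1 is 1.15 Å long (0.87), Si1-H1 is 2.00 Å long (0.06). At 98% of that stretch the path is not yet at its end: the energy there lies 32.8 kcal/mol above the minimum at the product end of the path. The calculation finds a -59.3 kcal/mol reaction energy in electronic energy between the minima at the two ends of the path at B3LYP-D3(BJ)/def2-SVP in the gas phase.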